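`CC[N:9]=[N+:3]=[N-:2].C/[CH:6]=[CH:7]/[N+](=O)[O-]>>CC[N:9]1[N:3]=[N:2][C@@H:6](C)[C@@H:7]1[N+](=O)[O-]`

`CC[N:9]=[N+:3]=[N-:2].CC/[CH:7]=[CH:6]/C>>CC[N:9]1[N:3]=[N:2][C@@H:6](C)[C@@H:7]1CC`

As drawn, from left to right, either reaction is a 1,3-dipolar cycloaddition of an azide to an alkene.

The single change between the two structures lies on C7: the nitro member carries a nitro group there, bonded through its nitrogen, and the ethyl member carries an ethyl group. The dipole in each reaction is ethyl azide, a chain of three nitrogens, N9, N3 and N2, with its own ethyl group on N9. The alkene partner has a double bond between C6 and C7, with a methyl group on C6 and the varied group on C7, the two drawn trans across that bond. In the nitro member this alkene is a nitropropene; in the ethyl member it is a pentene. In both members two new bonds form: N9-C7 and N2-C6. As drawn, no bond breaks; C7-C6 drops to a single bond, and N9-N3 drops to a single bond. The varied group stands directly on a reacting atom, C7, which gains the bond to N9. Each product is a five-membered ring of N9, N3, N2, C6 and C7, a triazoline with a double bond between N3 and N2, the ethyl group on N9, the methyl group on C6 and the varied group on C7.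

One set of geometries, from the gas phase, serves both media; at 1.0 kcal/mol or less a gap counts as too close to call; electronic energy and the level B3LYP-D3(BJ)/def2-SVP hold for every barrier here; the zero of both barriers is the separated molecules.

In the gas phase the barrier is 10.6 kcal/mol for the nitro member and 14.4 kcal/mol for the ethyl member: the two lie 3.8 kcal/mol apart, and the nitro member has the lower barrier.

In a conductor-like polarizable continuum model of acetonitrile, the nitro member has a barrier of 14.0 kcal/mol and the ethyl member one of 15.6 kcal/mol, a gap of 1.6 kcal/mol with the nitro member as the lower.

With the change of medium the nitro member's barrier moves by +3.4 kcal/mol and the ethyl member's by +1.2 kcal/mol: the gap (the ethyl member's barrier less the nitro member's) goes from +3.8 kcal/mol to +1.6 kcal/mol and so moves by 2.2 kcal/mol.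

Over 490 counted pairs, made of 505 reactions of this class, by size, the median move is 1.4 kcal/mol for a barrier and 0.5 kcal/mol for a gap, and eight gaps of ten move by 1.1 kcal/mol or less; 278 of the pairs have a gap that is called in the gas phase: in the conductor-like model of acetonitrile the order is kept in 228 of these, turned round in none and too close to call in 50; this pair is one of those counted.

Where a further pair of the class comes in, the estimate of the gap in the conductor-like model of acetonitrile is the gap in the gas phase, to within 1.1 kcal/mol in eight cases of ten; a single barrier is another matter: its median move, 1.4 kcal/mol, is at least twice the gap's, 0.5 kcal/mol; the 1.1 kcal/mol comes from the spread of the gaps' moves and holds nothing of the error of the continuum model.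

This pair's own move of the gap, 2.2 kcal/mol, lies beyond the 1.1 kcal/mol of eight in ten; and the order stands: the lower barrier is the nitro member's in the gas phase and in the conductor-like model of acetonitrile.

How often such an estimate holds was counted on some computed cases of the class; for further cases it may hold less often.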